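In `C=[C:1](C)/[CH:3]=[C:9](/N)[N:2](C)N>>C=[C:1](C)[N:2](C)N.N[C:9]#[CH:3]`, N2-C1 forms, C1-C3 breaks and N2-C9 breaks. In this step, as in every member of its class, a carbon-nitrogen bond forms, a carbon-carbon bond breaks, a carbon-nitrogen bond breaks and a carbon-carbon double bond becomes a triple bond; the members are steps that start from one molecule, all from a public data set and recomputed here. The class takes in which changing bonds share an atom and leaves out all else in a structure; in size the members go up to 10 non-hydrogen atoms.

What is the starting molecule? It is a single open-chain diene with nitrogen at one end. C1 carries a methyl group and a methylene end, the latter joined to it by a double bond, and a single bond runs from C1 to C3. C3 bears one hydrogen and is doubly bonded to C9. The two carbon-carbon double bonds are joined through C1-C3. C9 bears an amino group and N2. N2 bears a methyl group and an amino group of its own, which gives the chain a nitrogen-nitrogen single bond.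

What happens between C9 and C3, and what do the reacting atoms form? C9-C3 rises to a triple bond. At the saddle point the reacting atoms N2, C1, C3 and C9 form a ring of four atoms.

What comes out? One molecule gives two. In `C=[C:1](C)[N:2](C)N`, C1 bears N2 in the place of C3. In `[CH:3]#[C:9]N`, the new triple bond joins C9, which bears the amino group, to C3, which bears its hydrogen.

Barriers from the minimum at the reactant end of the path, in electronic energy, in the gas phase, on geometries optimised at B3LYP-D3(BJ)/def2-SVP. From B3LYP/def2-SVP to B3LYP-D3(BJ)/def2-SVP this step's barrier goes from 91.8 kcal/mol to 89.4 kcal/mol: by -2.4 kcal/mol. The 56 steps of its class computed alike show -0.1 kcal/mol in the median for that change, eight of ten between -1.1 kcal/mol and +0.5 kcal/mol: this step lies under the lower end of that span. Between B3LYP/def2-SVP and B3LYP-D3(BJ)/def2-SVP the class's median move is small, -0.1 kcal/mol: on a next step of this class computed alike it is the allowance that counts: 1.0 kcal/mol around the barrier at B3LYP/def2-SVP with the median added, as in eight of ten or more of these steps. This step's own barriers, 91.8 kcal/mol at B3LYP/def2-SVP and 89.4 kcal/mol at B3LYP-D3(BJ)/def2-SVP, differ by 2.4 kcal/mol; once the median is added the distance is 2.3 kcal/mol (the sum: 91.7 kcal/mol): outside the allowance. This step belongs to the 56 steps counted.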